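Start at the reactant end of the path, and take from the drawing alone what the drawing can give. The step is `C[Si](C)(C)O[C@@:1]1(C)[CH:2]=[CH:4][C:8]1=O>>C[Si](C)(C)O/[C:1](C)=[CH:2]/[CH:4]=[C:8]=O`. As drawn, from left to right, this step is an electrocyclic ring opening of a cyclobutenone to a vinylketene. A class name is a claim, and the atoms are the evidence, so read them one at a time.

The reactant holds a four-membered ring. Its atoms run C1, C2, C4, C8 and back to C1. C1 carries a methyl group and the oxygen of the trimethylsilyl ether, and both groups stay on C1 in the product. C2 and C4 carry one hydrogen each and share the double bond of the ring. C8 is the carbonyl carbon, with its double bond to oxygen on both sides of the arrow. One bond breaks as drawn: C8-C1. The ring is gone in the product, where the same four carbons form an open chain that ends in the oxygen on C8. The drawing also redistributes the bonds along that chain. C2-C1 rises to a double bond. C8-C4 rises to a double bond. C4-C2 drops to a single bond.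

A number is worth nothing until its terms are stated. Energies are given in electronic energy at B3LYP-D3(BJ)/def2-SVP in the gas phase, unless something else is named, and a barrier is counted from the minimum at the reactant end of the path. Likewise, bond orders are Wiberg bond orders in the IAO basis.

C8-C1 is the bond to watch. What does the calculation give for its length and bond order at a point close to the reactant end? Once 5% of the stretch of the path in which the bonds change lies behind, the electronic energy at B3LYP-D3(BJ)/def2-SVP in the gas phase has come to 5.7 kcal/mol above the minimum at the reactant end of the path; C8-C1 measures 1.68 Å (bond order 0.81).

How far along the stretch does the change in C8-C1 reach its midpoint? C8-C1 has made half of its change by 54% of the stretch of the path in which the bonds change.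

Where does the transition state lie? The transition state comes at 58% of that stretch. At that saddle point the bond to look at is again C8-C1, and once 58% of the stretch of the path in which the bonds change lies behind, the electronic energy at B3LYP-D3(BJ)/def2-SVP in the gas phase has come to 22.7 kcal/mol above the minimum at the reactant end of the path; C8-C1 measures 2.09 Å (bond order 0.39).

The path goes on beyond the point at 58% of that stretch: the energy there is still 29.7 kcal/mol above the minimum at the product end of the path. The calculation gives the step a -7.0 kcal/mol reaction energy in electronic energy between the minima at the two ends of the path at B3LYP-D3(BJ)/def2-SVP in the gas phase. The path has a single stage.

Is this transition state early or late by the measure of bond change? Judged by how far the bond change has come at the transition state, 58% (under 40% early, over 60% late), the transition state is central; the per cent of the stretch says where it lies on the way, which is another measure.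

How high is the saddle point, and does a second level of theory give the same height? The calculation gives the path a 22.7 kcal/mol barrier in electronic energy above the minimum at the reactant end of the path at B3LYP-D3(BJ)/def2-SVP in the gas phase. Beside it stands a 26.9 kcal/mol barrier in electronic energy above the minimum at the reactant end of the path at ωB97M-V/def2-TZVP//B3LYP-D3(BJ)/def2-SVP in the gas phase.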